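`COC(=O)C[N+:7]([B-:4](F)(F)[CH2:5][CH:2]=[CH2:9])=[CH2:6]>>COC(=O)C[N:7]([B:4](F)F)[CH2:6][CH2:9][CH:2]=[CH2:5]`

`F[B-:4](F)([CH2:5][CH:2]=[CH2:9])[N+:7](Cc1ccccc1)=[CH2:6]>>F[B:4](F)[N:7](Cc1ccccc1)[CH2:6][CH2:9][CH:2]=[CH2:5]`

The pair shown is made of two reactions of a single class: each time, from left to right as drawn, a transfer of the allyl group from boron to the imine carbon within the adduct of an allylborane with an imine, over a ring of six, giving an aminoborane.

Both members share one reacting framework. On the left-hand side of each, B4 carries two fluorines and is bonded to N7 and to C5, the end of an allyl chain that runs C5, C2, C9 and has its double bond between C2 and C9. N7 is double-bonded to the methylene carbon C6, and the drawing places a formal negative charge on B4 and a formal positive charge on N7. The right-hand side of each is an uncharged aminoborane: B4 has three neighbours, the two fluorines and N7, and a four-carbon chain runs from N7 through C6, C9 and C2 to C5, ending in a terminal double bond. The right-hand side has a new bond, C9-C6, and C5-B4 is lost. C2-C5 rises to a double bond, while C9-C2 and N7-C6 each drop to a single bond. The formal charges on B4 and N7 are gone. The one group changed between the members is the substituent on N7: a methylene carbon bearing the ester group in the (methoxycarbonyl)methyl member, and a methylene carbon bearing a phenyl ring in the benzyl member. On both sides of each reaction this group stands directly on N7, an atom whose bond to C6 changes, and its methylene carbon lies two bonds from B4 and two bonds from C6.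

The four numbers rest on the structures optimised at B3LYP-D3(BJ)/def2-SVP, on which the harmonic frequencies are computed at the same level; lower means more negative or less positive, and a lower member is named only where the two differ by more than 1.0 kcal/mol; one definition serves both members: right-hand side less left-hand side, taken between the reactant and the product, each at its lowest located minimum; only the kind of energy changes; level and medium stay B3LYP-D3(BJ)/def2-SVP and the gas phase; a molecule's zero-point-corrected energy takes in, beside the electronic energy, the energy that its harmonic vibrations keep at absolute zero. In electronic energy, -26.1 kcal/mol is computed as the reaction energy of the (methoxycarbonyl)methyl member, -23.0 kcal/mol as that of the benzyl member; the difference comes to 3.1 kcal/mol, and the lower value belongs to the (methoxycarbonyl)methyl member. In the zero-point-corrected energy the (methoxycarbonyl)methyl member shows a reaction energy of -24.3 kcal/mol, the benzyl member one of -21.3 kcal/mol; the two differ by 3.0 kcal/mol, with the (methoxycarbonyl)methyl member the lower. The benzyl member's reaction energy less the (methoxycarbonyl)methyl member's equals the energy of an exchange on paper, in which the benzyl member's reaction runs forwards and the (methoxycarbonyl)methyl member's backwards. As the kind of energy changes, the (methoxycarbonyl)methyl member's reaction energy shifts by +1.8 kcal/mol, the benzyl member's by +1.7 kcal/mol; that takes the difference from +3.1 kcal/mol to +3.0 kcal/mol: a change of 0.1 kcal/mol. The count for this class covers 182 pairs built from 134 reactions: one reaction energy shifts by 1.8 kcal/mol and a pair's difference by 0.1 kcal/mol (median sizes); in eight pairs out of ten the difference changes by 0.2 kcal/mol at most; of 102 pairs with a lower member in electronic energy, that member is still the lower in the zero-point-corrected energy in 97, the other one in none, and the call is too close in 5; the pairs counted for the class include this pair. Looking ahead to the next pair of this class, the difference in the zero-point-corrected energy can be put equal to the one in electronic energy, a rule that is off by 0.2 kcal/mol or less eight times out of ten; the lower member stays the lower in 97 of 102 pairs that can be ranked; a difference changes by 0.1 kcal/mol in the median, a reaction energy on its own shifts by 1.8 kcal/mol: at least twice as much; agreement between the two settings is counted; the accuracy of the harmonic treatment is a separate matter. Carried over unchanged, this pair's difference would be off by 0.1 kcal/mol, within the 0.2 kcal/mol allowed; the (methoxycarbonyl)methyl member stays the lower member, in electronic energy and in the zero-point-corrected energy.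

How often such an estimate holds was counted on some computed cases of the class; for further cases it may hold less often.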